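Groups first. In the ketene `CO[CH:1]=[C:7]=O`, methoxyketene, C1 carries a methoxy group, bound through its oxygen, and one hydrogen. C7 has no substituent of its own: it is doubly bonded to C1 on one side and to the ketene oxygen on the other. The methoxy group is the only substituent on the ketene.

The partner is `CC(C)(C)OC[CH:8]=[O:6]`, tert-butoxyacetaldehyde. Its reacting atoms are the formyl carbon C8 and the formyl oxygen O6. C8 holds one hydrogen and an unlabelled methylene carbon, and that methylene carbon bears a tert-butoxy group through an ether oxygen. The oxygen of this group stands one carbon away from C8, whereas the methoxy oxygen of the ketene is bound directly to C1.

With labels on the reacting atoms, the whole step is `CO[CH:1]=[C:7]=O.CC(C)(C)OC[CH:8]=[O:6]>>CO[C@@H:1]1[C:7](=O)[O:6][C@H:8]1COC(C)(C)C`. Two bonds form between the molecules: C1-C8 forms, joining the end carbon of the ketene to the formyl carbon, and C7-O6 forms, joining the central carbon of the ketene to the formyl oxygen. In the same step, C1-C7 drops to a single bond and C8-O6 drops to a single bond.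

The product `CO[C@@H:1]1[C:7](=O)[O:6][C@H:8]1COC(C)(C)C` holds a four-membered ring. Going round it: C1, C7, O6, C8, and back to C1. C7 is now the carbonyl carbon of a cyclic ester and still carries the ketene oxygen, outside the ring, while O6 is the ring oxygen. The methoxy group stays on C1, next to its hydrogen. The tert-butoxymethyl arm, methylene carbon included, stays on C8, also next to its hydrogen. C1 and C8 are both stereocentres as drawn.

33 reactions that we have computed ourselves make up a card of this reaction's class: each, as drawn, a [2+2] cycloaddition of a ketene with a carbonyl compound to a beta-lactone, each with a path that joins its two ends; all of them pair a monosubstituted ketene with an aliphatic aldehyde, come from parent structures in which the group on the ketene's end carbon and the group on the methylene carbon beside the formyl group are varied, pair no halogen on the ketene's end carbon with a group bound through O, N, S or Se on that methylene carbon, and have 12 to 15 non-hydrogen atoms in all; the card was counted without this reaction, of which the same holds. The level is ωB97M-V/def2-TZVP//B3LYP-D3(BJ)/def2-SVP in the gas phase, the energies are electronic, and a barrier counts from the separated molecules. From 12.9 kcal/mol to 23.4 kcal/mol run the middle eight tenths of the card's barriers; their median, 19.9 kcal/mol, is what the card estimates for this reaction. With each member left out in turn, the median of the others misses its barrier by 4.0 kcal/mol on the mean and comes within two kcal/mol for 30% of them. For this reaction the calculation gives a barrier of 12.8 kcal/mol. That lies at the lower edge of the span of the card's middle eight tenths. At 7.1 kcal/mol too high, the estimate's miss is larger than the card's mean error of 4.0 kcal/mol. At the saddle point, C1-C8: between 2.22 Å and 2.47 Å in eight of ten of the card's reactions, 2.37 Å in their median, which is the estimate, 2.50 Å in the calculation, 0.13 Å apart; C7-O6: between 1.67 Å and 1.90 Å in eight of ten of the card's reactions, 1.75 Å in their median, which is the estimate, 1.82 Å in the calculation, 0.07 Å apart. Which of the two forming bonds is the longer, the estimate has right: C1-C8. The saddle point is early, judged by how far the bond changes have come.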